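Reading `C[N+:2](C)([C@@H:6](c1ccccc1Cl)[CH:7]=[CH2:4])[O-:5]>>C[N:2](C)[O:5][CH2:4]/[CH:7]=[CH:6]\c1ccccc1Cl` from left to right, C4-O5 has to form and C6-N2 has to break. The three carbons between them change as well: C7-C6 rises to a double bond and C4-C7 drops to a single bond. On the left, N2 carries a formal positive charge and O5 a formal negative one, and on the right both are neutral. The bond between N2 and O5 stays in place, and so do the two methyl groups on N2. The chlorinated benzene ring stays on C6, which begins as a stereocentre and ends as an alkene carbon. As a bench chemist, I see one move that takes the nitrogen from one end of the three-carbon unit and bonds the oxygen to the other. As drawn, from left to right, this step is a [2,3]-Meisenheimer rearrangement of an allylic amine oxide.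

The saddle point and the minima on both sides were optimised at B3LYP-D3(BJ)/def2-SVP, and every other level here is a single point on those structures. How high is the pass between the two sides? How much does that number change with the level, for this one saddle point? And what separates the two ends of the step?

Unless something else is named, an energy here is an electronic energy at B3LYP-D3(BJ)/def2-SVP in the gas phase, and a barrier is counted from the reactant at its lowest located minimum. For the pass itself, the calculation gives a barrier of 10.2 kcal/mol in electronic energy above the reactant at its lowest located minimum at B3LYP-D3(BJ)/def2-SVP in the gas phase. A single point on the same set of structures yields a barrier of 20.0 kcal/mol in electronic energy above the reactant at its lowest located minimum at M06-2X/def2-TZVP//B3LYP-D3(BJ)/def2-SVP in the gas phase. The other single point comes to a barrier of 18.0 kcal/mol in electronic energy above the reactant at its lowest located minimum at ωB97X-D/def2-TZVP//B3LYP-D3(BJ)/def2-SVP in the gas phase.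

Now the two ends of the step, the amine oxide and the product. Between them the optimised structures have a -17.0 kcal/mol reaction energy in electronic energy between the separate, relaxed molecules of the two sides at B3LYP-D3(BJ)/def2-SVP in the gas phase. The next single point on that pair yields a -13.2 kcal/mol reaction energy in electronic energy between the separate, relaxed molecules of the two sides at M06-2X/def2-TZVP//B3LYP-D3(BJ)/def2-SVP in the gas phase. The remaining one comes to a -14.1 kcal/mol reaction energy in electronic energy between the separate, relaxed molecules of the two sides at ωB97X-D/def2-TZVP//B3LYP-D3(BJ)/def2-SVP in the gas phase.

Back to the pass, and to what a change of level does to its number. Going from B3LYP-D3(BJ)/def2-SVP to M06-2X/def2-TZVP//B3LYP-D3(BJ)/def2-SVP, in electronic energy in the gas phase, raises the barrier, counted from the reactant at its lowest located minimum, by 9.8 kcal/mol. For the other single point, going from B3LYP-D3(BJ)/def2-SVP to ωB97X-D/def2-TZVP//B3LYP-D3(BJ)/def2-SVP, in electronic energy in the gas phase, raises the barrier, counted from the reactant at its lowest located minimum, by 7.8 kcal/mol.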